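`CC(C)/[N:4]=[CH:7]/[O:3][C:8](C)=O>>CC(C)[N:4]([C:8](C)=O)[CH:7]=[O:3]`

`COC(=O)c1ccc(/[N:4]=[CH:7]/[O:3][C:8](C)=O)cc1>>COC(=O)c1ccc([N:4]([CH:7]=[O:3])[C:8](C)=O)cc1`

The pair shown is made of two reactions of a single class: from left to right as drawn, a Mumm rearrangement each time.

One change separates the two reactions: the group on N4, an isopropyl group in the isopropyl member and a 4-(methoxycarbonyl)phenyl group in the 4-(methoxycarbonyl)phenyl member. Left-hand side, both members: one molecule, with N4 double-bonded to C7, C7 carrying a hydrogen and O3, and O3 carrying an acetyl group through its carbonyl carbon C8. Right-hand side, both members: again one molecule, in which N4 carries three carbons: that of the changed group, the acetyl carbon C8 and the formyl carbon C7.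

Now the bonds, the same for both members. The right-hand side has N4-C8, absent on the left-hand side. O3-C8 is gone. C7-O3 rises to a double bond, so O3 is now the formyl oxygen. C7-N4 drops to a single bond.

Where the changed group sits: directly on N4 on both sides, so on an atom whose bonds change. In the isopropyl member, N4 is bound to the central carbon of the isopropyl group. In the 4-(methoxycarbonyl)phenyl member, N4 is bound to a ring carbon, and the methoxycarbonyl group stands on the ring carbon para to that one, away from the atoms whose bonds change.

The reaction energies compared come from the single level B3LYP-D3(BJ)/def2-SVP, for the gas phase; either member's reaction energy is a difference between the reactant and the product, each at its lowest located minimum: right-hand side less left-hand side; reactants and products keep the structures optimised at B3LYP-D3(BJ)/def2-SVP, where their harmonic frequencies are computed as well; reaction energies are ranked with their signs, the more negative being the lower, and not ranked at 1.0 kcal/mol or less apart; free energy is meant at 298.15 K, with each molecule as an ideal gas at 1 atm.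

In electronic energy the reaction energy of the isopropyl member is -16.6 kcal/mol and that of the 4-(methoxycarbonyl)phenyl member -11.5 kcal/mol, so that the isopropyl member lies 5.1 kcal/mol lower.

In free energy, -14.5 kcal/mol is computed as the reaction energy of the isopropyl member, -10.2 kcal/mol as that of the 4-(methoxycarbonyl)phenyl member; the isopropyl member's reaction energy is the lower of the two, by 4.3 kcal/mol.

On paper, the 4-(methoxycarbonyl)phenyl member's reaction forwards and the isopropyl member's backwards add up to an exchange, whose energy is the 4-(methoxycarbonyl)phenyl member's reaction energy less the isopropyl member's.

As the kind of energy changes, the isopropyl member's reaction energy shifts by +2.1 kcal/mol, the 4-(methoxycarbonyl)phenyl member's by +1.3 kcal/mol; the difference between the two changes by 0.8 kcal/mol, from +5.1 kcal/mol to +4.3 kcal/mol.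

For this class the count runs over 136 pairs, which draw on 109 reactions: 0.6 kcal/mol is the median size of a difference's change, 1.6 kcal/mol that of a reaction energy's shift; in eight pairs out of ten the change is 1.0 kcal/mol or less; ranking is possible in electronic energy for 96 pairs: in free energy the ranking comes out the same in 91, opposite in none, too close to call in 5; that count includes this pair.

On a further pair from this class, take the difference as it stands in electronic energy and use that value in free energy: eight pairs out of ten stay within 1.0 kcal/mol; in 91 of the 96 ranked pairs the lower member stays the same; the 0.6 kcal/mol of a difference compares with 1.6 kcal/mol for a reaction energy on its own: at least double; the accuracy of the harmonic treatment is not what these counts test.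

The rule, applied to this pair, misses by 0.8 kcal/mol, within the 1.0 kcal/mol allowed; and the isopropyl member keeps the lower reaction energy from electronic energy to free energy.

How often such an estimate holds was counted on some computed cases of the class; for further cases it may hold less often.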